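`c1ccc(C[C@H:9]2[CH:4]=[CH:3][CH2:5]2)cc1>>c1ccc(C/[CH:9]=[CH:4]/[CH:3]=[CH2:5])cc1`

`COc1cccc([C@@H:9]2[CH:4]=[CH:3][CH2:5]2)c1>>COc1cccc(/[CH:9]=[CH:4]/[CH:3]=[CH2:5])c1`

As drawn, from left to right, either reaction is an electrocyclic ring opening of a cyclobutene.

The single change between the two structures is the group on C9: the benzyl member carries a benzyl group there, and the 3-methoxyphenyl member carries a 3-methoxyphenyl group. Each reactant is a monosubstituted cyclobutene, a ring of four carbons holding one double bond. The ring atoms run C9, C4, C3, C5 and back to C9. C9 is the saturated ring carbon that bears the group and one hydrogen, C4 and C3 carry the ring double bond, and C5 is the ring methylene. In both reactions C9-C5 breaks and the ring opens. C9-C4 rises to a double bond, C3-C5 rises to a double bond, and C4-C3 drops to a single bond. The varied group stands on C9, an end of the bond that breaks. In the benzyl member a methylene links C9 to a phenyl ring. In the 3-methoxyphenyl member a ring carbon of the arene is bonded directly to C9, and the methoxy group stands meta to that carbon. Each product is an open-chain conjugated diene with C5 as its terminal methylene, the group on C9, and the C9-C4 double bond drawn trans.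

The kind of energy and the medium stay the same throughout: electronic energy, in the gas phase; no lower barrier is named where the two lie within 1.0 kcal/mol; the energies at both levels rest on the geometries optimised at B3LYP-D3(BJ)/def2-SVP; for either member a barrier is the height above the reactant at its lowest located minimum. At B3LYP-D3(BJ)/def2-SVP one finds a barrier of 33.4 kcal/mol for the benzyl member and of 27.3 kcal/mol for the 3-methoxyphenyl member; the gap is 6.1 kcal/mol, and the lower barrier is the 3-methoxyphenyl member's. At B3LYP-D3(BJ)/def2-TZVP the calculation gives 31.2 kcal/mol for the benzyl member and 25.2 kcal/mol for the 3-methoxyphenyl member: the two lie 6.0 kcal/mol apart, and the 3-methoxyphenyl member has the lower barrier. With the change of level the benzyl member's barrier moves by -2.2 kcal/mol and the 3-methoxyphenyl member's by -2.1 kcal/mol; the 3-methoxyphenyl member's barrier less the benzyl member's makes a gap of -6.1 kcal/mol before the change and of -6.0 kcal/mol after, a move of 0.1 kcal/mol. For the 177 pairs counted in this class, which 120 reactions make up, a barrier's move has a median size of 2.2 kcal/mol, a gap's move one of 0.1 kcal/mol, and eight of ten gaps move by no more than 0.4 kcal/mol; where the gap is called at B3LYP-D3(BJ)/def2-SVP, in 110 pairs, the order holds at B3LYP-D3(BJ)/def2-TZVP in 98, turns in none and is too close to call in 12; the count takes in this pair too. As for a further pair of this class, the gap at B3LYP-D3(BJ)/def2-TZVP is estimated as the gap at B3LYP-D3(BJ)/def2-SVP, plus or minus 0.4 kcal/mol in eight cases of ten; a barrier by itself moves by 2.2 kcal/mol in the median, at least twice as far as a gap (0.1 kcal/mol); what is counted is what the change of level does to a pair's gap, not the error of either level. For this pair the gap's move is 0.1 kcal/mol: within the 0.4 kcal/mol that covers eight cases of ten; the 3-methoxyphenyl member has the lower barrier at B3LYP-D3(BJ)/def2-SVP and at B3LYP-D3(BJ)/def2-TZVP alike: the order holds.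

How often such an estimate holds was counted on some computed cases of the class; for further cases it may hold less often.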